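I read the drawing: `C(C)(C)[N:4]1C[C@@H](CC1)O/N=C/c1c(cccc1)OC.[CH3:8][Cl:7]>>COc1ccccc1/C=N/O[C@@H]1CC[N@+:4](C(C)C)([CH3:8])C1.[Cl-:7]`. N4 carries an isopropyl group and two carbons of a five-membered ring. One ring methylene separates N4 from the ring carbon that bears the oxygen of the oxime ether. C8 carries three hydrogens and Cl7, and nothing else. In the product N4 bears four carbons and a formal positive charge, and Cl7 stands alone as an anion. So N4-C8 forms and C8-Cl7 breaks.

The drawing shows a displacement of halide from an alkyl halide by a tertiary amine.

I have one saddle point to consider. How high is its barrier? How does that number shift with the kind of energy? From which zero do I count it?

The scale is gas-phase electronic energy, from the isolated molecules, unless said otherwise. Both geometries and energies rest on the neural network potential OrbMol v2.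

I take the bare electronic energy now. The calculation places the step at a 23.3 kcal/mol barrier, in electronic energy, above the separate molecules. The path was traced from one starting conformer.

My next kind of energy is free energy. In the treatment of low modes after Grimme, each vibration's entropy lies between that of a harmonic oscillator and that of a free rotor, the softer the vibration the closer to the rotor, while zero-point energy and enthalpy stay harmonic. The barrier measured from the separate molecules grows by 13.9 kcal/mol as free energy (298 K, 1 atm, low modes treated after Grimme) is used instead of electronic energy. The step now stands at a 37.2 kcal/mol barrier, in free energy, above the isolated molecules.

Now the zero. The two molecules apart give me one zero. The two molecules held as a pair give me another. How far apart do these two lie? The electronic barrier is 5.7 kcal/mol higher from the partners' complex than from the isolated molecules. For the pair, the electronic energy gives a 29.0 kcal/mol barrier, in electronic energy, above the partners' complex. The same saddle point in free energy has a 32.4 kcal/mol barrier, in free energy, above the complex of the two partners. The potential aims to copy ωB97M-V with def2-TZVPD.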